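`C[C@@H:6]1[C:8](=O)[CH:3]=[C:4]1c1cccnc1>>C/[CH:6]=[C:4](\c1cccnc1)[CH:3]=[C:8]=O`

`C[Si](C)(C)O[C:4]1=[CH:3][C:8](=O)[C@H:6]1C>>C[Si](C)(C)O/[C:4](=[CH:6]\C)[CH:3]=[C:8]=O`

The two reactions drawn here belong to one class: read from left to right, each is an electrocyclic ring opening of a cyclobutenone to a vinylketene.

One group is swapped between these two structures, and it is the group on C4: the 3-pyridyl member carries a 3-pyridyl ring there, joined through a ring carbon, and the trimethylsiloxy member carries a trimethylsiloxy group, joined through its oxygen. The rest of the two drawings is alike. Each starting molecule is a four-membered carbon ring, with C4, C3, C8 and C6 linked in that sequence and C6 closing back onto C4. C8 is the ketone carbon, C3 bears one hydrogen and a double bond to C4, and C6 is a stereocentre bearing one hydrogen and a methyl group. The bond changes are the same in both members. C8-C6 breaks and the ring opens. C8-C3 rises to a double bond, C4-C6 rises to a double bond, and C3-C4 drops to a single bond. The swapped group stands directly on C4, an end of both C4-C6 and C3-C4, and C4 is next to C6, an end of the bond that breaks. Each product is an open chain: the ketone oxygen, C8, C3, C4, C6 and the methyl carbon, linked in that sequence, with the swapped group still on C4.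

The zero of both barriers is the reactant at its lowest located minimum; one set of geometries, from the gas phase, serves both media; gaps of 1.0 kcal/mol or less are left uncalled; electronic energy and the level B3LYP-D3(BJ)/def2-SVP apply to every barrier here.

In the gas phase the calculation gives 25.0 kcal/mol for the 3-pyridyl member and 23.4 kcal/mol for the trimethylsiloxy member: the two lie 1.6 kcal/mol apart, and the trimethylsiloxy member has the lower barrier.

The 3-pyridyl member's barrier stands at 27.0 kcal/mol and the trimethylsiloxy member's at 25.7 kcal/mol in a conductor-like polarizable continuum model of acetonitrile; the trimethylsiloxy member's is the lower by 1.3 kcal/mol.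

Set against the gas phase, the conductor-like model of acetonitrile moves the 3-pyridyl member's barrier by +2.0 kcal/mol and the trimethylsiloxy member's by +2.3 kcal/mol; with its sign, as the trimethylsiloxy member's barrier less the 3-pyridyl member's, the gap reads -1.6 kcal/mol and then -1.3 kcal/mol: a move of 0.3 kcal/mol.

For the 350 pairs counted in this class, which 307 reactions make up, 1.4 kcal/mol is the median size of a barrier's move and 0.4 kcal/mol that of a gap's; eight of ten gaps move by 0.7 kcal/mol or less; the order that is called in the gas phase, in 237 pairs, stands in the conductor-like model of acetonitrile in 213, is turned round in none and is too close to call in 24; the count takes in this pair too.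

Should a further pair of this class come up, the gap in the conductor-like model of acetonitrile is usually found within 0.7 kcal/mol of the gap in the gas phase; against a gap's 0.4 kcal/mol, a barrier's own median move is 1.4 kcal/mol: twice as much or more; how true the continuum model is lies outside these numbers.

With 0.3 kcal/mol, the move of this pair's gap lies within the allowance of 0.7 kcal/mol; the pair's order holds: the trimethylsiloxy member has the lower barrier in the gas phase and in the conductor-like model of acetonitrile.

How often such an estimate holds was counted on some computed cases of the class; for further cases it may hold less often.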